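`N#Cc1cccc(/[CH:7]=[CH:2]\[CH2:9][O:3][CH:5]=[CH2:4])c1`

Let us draw the ring of six reacting atoms on the board: C7, C2, C9, O3, C5, C4, and back to C7. Our starting ether is `N#Cc1cccc(/[CH:7]=[CH:2]\[CH2:9][O:3][CH:5]=[CH2:4])c1`, and the aldehyde it turns into is `N#Cc1cccc([C@@H:7]([CH2:4][CH:5]=[O:3])[CH:2]=[CH2:9])c1`. Reading the two drawings side by side, C4-C7 forms and O3-C9 breaks. Around the ring, C5-O3 rises to a double bond and C9-C2 rises to a double bond, while C4-C5 drops to a single bond and C2-C7 drops to a single bond. In the optimised saddle point the six atoms take a chair shape.

How high is the barrier, and which number do we mean when we say that? We need a convention: what follows is electronic energy at ωB97M-V/def2-TZVP on geometries from B3LYP-D3(BJ)/def2-SVP in the gas phase wherever nothing else is named, with each barrier counted from the reactant at its lowest located minimum. For the bare climb we then write a barrier of 36.3 kcal/mol in electronic energy above the reactant at its lowest located minimum at ωB97M-V/def2-TZVP//B3LYP-D3(BJ)/def2-SVP in the gas phase.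

Now we walk through the kinds of energy. Zero-point energy is the vibrational energy that a molecule keeps even in its lowest vibrational state. With it we obtain a barrier of 34.5 kcal/mol in electronic energy with zero-point energy above the reactant at its lowest located minimum at ωB97M-V/def2-TZVP//B3LYP-D3(BJ)/def2-SVP in the gas phase. The thermal terms come next and leave us with a barrier of 34.2 kcal/mol in enthalpy above the reactant at its lowest located minimum at ωB97M-V/def2-TZVP//B3LYP-D3(BJ)/def2-SVP in the gas phase. What does the free energy look like? The calculation gives a barrier of 35.3 kcal/mol in free energy (harmonic, 1 atm) above the reactant at its lowest located minimum at ωB97M-V/def2-TZVP//B3LYP-D3(BJ)/def2-SVP in the gas phase. Treating the low modes differently, we find a barrier of 35.0 kcal/mol in free energy (low modes after Grimme, 1 atm) above the reactant at its lowest located minimum at ωB97M-V/def2-TZVP//B3LYP-D3(BJ)/def2-SVP in the gas phase. Changing the standard state, we write a barrier of 35.0 kcal/mol in free energy (low modes after Grimme, 1 M) above the reactant at its lowest located minimum at ωB97M-V/def2-TZVP//B3LYP-D3(BJ)/def2-SVP in the gas phase.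

What happens when we keep the geometries and change the level? Side by side, with the saddle point and the minima on both sides kept as optimised at B3LYP-D3(BJ)/def2-SVP, the barrier in electronic energy above the reactant at its lowest located minimum in the gas phase comes to 30.9 kcal/mol at B3LYP-D3(BJ)/def2-SVP, 36.5 kcal/mol at M06-2X/6-311+G(d,p), 33.9 kcal/mol at PBE0-D3(BJ)/def2-SVP, 36.4 kcal/mol at ωB97X-D/def2-TZVP and 36.3 kcal/mol at ωB97M-V/def2-TZVP. Against the geometry's own level, going from B3LYP-D3(BJ)/def2-SVP to PBE0-D3(BJ)/def2-SVP//B3LYP-D3(BJ)/def2-SVP, in electronic energy in the gas phase, raises the barrier, counted from the reactant at its lowest located minimum, by 3.1 kcal/mol. Likewise, going from B3LYP-D3(BJ)/def2-SVP to ωB97X-D/def2-TZVP//B3LYP-D3(BJ)/def2-SVP, in electronic energy in the gas phase, raises the barrier, counted from the reactant at its lowest located minimum, by 5.5 kcal/mol. And going from B3LYP-D3(BJ)/def2-SVP to M06-2X/6-311+G(d,p)//B3LYP-D3(BJ)/def2-SVP, in electronic energy in the gas phase, raises the barrier, counted from the reactant at its lowest located minimum, by 5.6 kcal/mol.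

That leaves the medium. For toluene, going from the gas phase to the SMD (solvation model based on density) continuum model of toluene at B3LYP-D3(BJ)/def2-SVP, in electronic energy, moves the barrier, counted from the reactant at its lowest located minimum, by 0.7 kcal/mol, which counts as about the same. For acetonitrile, going from the gas phase to the SMD (solvation model based on density) continuum model of acetonitrile at B3LYP-D3(BJ)/def2-SVP, in electronic energy, lowers the barrier, counted from the reactant at its lowest located minimum, by 1.4 kcal/mol.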